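`N#Cc1cc([C:7](C2CC2)=[O:4])n2ccccc12.[IrH+:1]<-1<-2<-3<-45(<-[NH:3](CC[O:2]5)C)<-[c]5([c-]4([c]3([c]2(C)[c]51C)C)C)C`

What stays put across this step is the indolizine frame with its cyano group, the cyclopropyl group on C7, and on the iridium side the methyl-bearing carbon ring, the methyl group on N3 and the ethylene chain from N3 to O2. Here is the step, with the indolizine ketone beside the iridium hydride: `N#Cc1cc([C:7](C2CC2)=[O:4])n2ccccc12.[IrH+:1]<-1<-2<-3<-45(<-[NH:3](CC[O:2]5)C)<-[c]5([c-]4([c]3([c]2(C)[c]51C)C)C)C>>N#Cc1cc([C@@H:7](C2CC2)[OH:4])n2ccccc12.[Ir+:1]<-1<-2<-3<-45(<-[c]6(C)[c]4([c-]3(C)[c]2(C)[c]61C)C)[O:2]CC[N:3]5C`. In kind, the step is a transfer of two hydrogens, one from iridium and one from nitrogen, to a carbonyl group. By the drawing, C7-H1 and O4-H3 form, and Ir1-H1 and N3-H3 break. The source of both geometries and energies is a neural network potential, OrbMol v2. At the start Ir1 bears pentamethylcyclopentadienyl and an amino alkoxide. The ethylene chain completes a chelate ring with Ir1, and H3 sits on N3 beside the methyl group. The charges drawn on the metal and on its ring cancel, and the complex is neutral. The two drawn molecules make up a single complex at the start and at the end. C7 stands on the ring carbon next to the bridgehead nitrogen, with O4 as its carbonyl oxygen, and the end drawing gives C7 a defined handedness.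

The forecaster was given the structures, the type of step, the method and a remark on the start, but no number. The forecaster took the metal for an electron-rich hydride, pushed that way by the methyl-bearing ring and the alkoxide arm, which made H1 quite hydridic while coordination acidified H3 on N3. It pictured a concerted delivery from outside the metal's inner sphere, with H1 moving to C7 first and H3 following to O4. It judged the ketone a modest acceptor, since the electron-rich fused ring conjugated with the carbonyl and the cyclopropyl group donated too, with the remote cyano group offsetting this only in part, and reduction would give that conjugation up. It reasoned that a hydrogen bond from N3-H3 to O4 probably stood in the starting minimum already, leaving little stabilisation from that contact to gain on the way up, and that the concerted proton motion would limit charge separation at the saddle. On the far side, nitrogen donation at an unsaturated metal centre and a hydrogen bond from the new hydroxyl group seemed to repay most of the lost metal-hydride bond and conjugation, leaving the step slightly uphill. From that uphill step it expected a somewhat late saddle.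

OrbMol v2 imitates ωB97M-V/def2-TZVPD; a small network taught at this level on like steps corrected its electronic energies. The energies come first. Counting starts at the starting form, with gas-phase electronic energy. The step carries a 20.2 kcal/mol barrier. A single conformer and arrangement of the partners was followed, and a lower one may exist. The guess of 11.0 kcal/mol for the barrier proved 9.2 kcal/mol too low. The second minimum sits 5.9 kcal/mol above the first; on end minus start the forecaster gave 4.0 kcal/mol, which is 1.9 kcal/mol too low. That leaves 14.3 kcal/mol for the reverse step.

Where does the hydride stand at the top? At the transition state the hydride lies nearer to carbon than to the metal but still bridges both, and the proton is on the move. Ir1-H1 moves from 1.59 Å at the outset to 1.93 Å at the top; the guess of 1.75 Å for Ir1-H1 in the transition state was 0.18 Å too short. C7-H1 moves from 1.22 Å at the top to 1.10 Å at the finish; for C7-H1 in the transition state the guess came to 1.50 Å, 0.28 Å too long. At the outset N3-H3 is 1.02 Å, at the top 1.10 Å. O4-H3 is 0.98 Å at the finish. No length is given for O4-H3 in the transition structure, where the method is less sure. What does the carbonyl do along the way? O4-C7 is 1.23 Å at the outset, 1.33 Å at the top and 1.42 Å at the finish. And the metal's ties to its chelate arm? At the outset Ir1-N3 is 2.16 Å, at the top 2.11 Å, at the finish 1.96 Å. At the top Ir1-O2 stands at 2.00 Å; it is 2.07 Å at the outset and 1.96 Å at the finish. How straight are the transfers at the top? The angle Ir1-H1-C7 measures 155° at the top, and the angle N3-H3-O4 measures 170° at the top. Electronic energies contain no zero-point energy, and a hydrogen moves in this step. The remaining steps of the cycle were left out.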